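`C/[N:9]=[N+:6](\C)[N-:3]C1CC1.C1C[CH:7]=[CH:4]O1>>C[N:9]1[N:6](C)[N:3](C2CC2)[C@@H:4]2OCC[C@H:7]12`

`COC(=O)[N-:3]/[N+:6](C)=[N:9]/C.C1C[CH:7]=[CH:4]O1>>COC(=O)[N:3]1[N:6](C)[N:9](C)[C@@H:7]2CCO[C@H:4]12`

One class holds both reactions shown: taken from left to right as drawn, either one is a 1,3-dipolar cycloaddition of an azimine to an alkene.

One thing differs between the two drawings: a cyclopropyl ring in the cyclopropyl member stands where the methoxycarbonyl member has a methoxycarbonyl group. Each left-hand side holds two separate molecules. One is an open chain of three nitrogens, N9, N6 and N3, with a methyl group on N9 and another on N6; N9 and N6 are joined by a double bond, N6 carries a formal plus charge and N3 a formal minus charge. The other molecule is the same in both members: a five-membered ring of four carbons and one oxygen, with a double bond between C7 and C4 and the ring oxygen on C4. Each right-hand side holds one uncharged molecule with two five-membered rings sharing C4 and C7: the oxygen ring and a new ring of N3, N6, N9, C7 and C4. Two bonds form in both members, N9-C7 and N3-C4. N9-N6 drops to a single bond, and C7-C4 drops to a single bond. The changed group sits directly on N3, one of the atoms whose bonds change, on both sides of each reaction; on the right-hand side it is bound to the new ring from outside.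

A difference of 1.0 kcal/mol or less is too close to call; above that, the lower reaction energy is the more negative or less positive one; the four numbers rest on the structures optimised at B3LYP-D3(BJ)/def2-SVP; the four reaction energies are electronic energies, computed for the gas phase; right-hand side less left-hand side, taken between the separate, relaxed molecules of the two sides: that is either member's reaction energy.

Taken at B3LYP/def2-SVP, the reaction energy is -41.1 kcal/mol in the cyclopropyl member's case and -36.2 kcal/mol in the methoxycarbonyl member's; the cyclopropyl member's reaction energy is the lower of the two, by 4.9 kcal/mol.

At B3LYP-D3(BJ)/def2-SVP the reaction energy of the cyclopropyl member is -50.4 kcal/mol and that of the methoxycarbonyl member -45.5 kcal/mol; the two differ by 4.9 kcal/mol, with the cyclopropyl member the lower.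

On paper, the methoxycarbonyl member's reaction forwards and the cyclopropyl member's backwards add up to an exchange, whose energy is the methoxycarbonyl member's reaction energy less the cyclopropyl member's.

From B3LYP/def2-SVP to B3LYP-D3(BJ)/def2-SVP, -9.3 kcal/mol is the shift of the cyclopropyl member's reaction energy and -9.3 kcal/mol that of the methoxycarbonyl member's: the difference stays at +4.9 kcal/mol, the same to the tenth.

For 300 counted pairs from 222 reactions of the class, the median sizes are 9.4 kcal/mol for the shift of a reaction energy and 0.5 kcal/mol for the change of a difference; in eight pairs out of ten the change stays at 1.1 kcal/mol or less; for the 228 pairs that can be ranked at B3LYP/def2-SVP, the ranking at B3LYP-D3(BJ)/def2-SVP is the same in 213, reversed in none and too close to call in 15; this pair was itself counted for the class.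

For a pair of the class that was not counted, carry the difference at B3LYP/def2-SVP over unchanged; eight times out of ten the difference at B3LYP-D3(BJ)/def2-SVP lies within 1.1 kcal/mol of that; the lower member stays the lower in 213 of 228 pairs that can be ranked; a difference changes by 0.5 kcal/mol in the median, a reaction energy on its own shifts by 9.4 kcal/mol: at least twice as much; whether either level is right in itself, these counts do not say.

In this pair the difference is the same to the tenth at both settings, within the rule's 1.1 kcal/mol; the ranking is the same both times: the cyclopropyl member lies lower at B3LYP/def2-SVP and at B3LYP-D3(BJ)/def2-SVP.

How often such an estimate holds was counted on some computed cases of the class; for further cases it may hold less often.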